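The bonds to be made and broken can be read from the reaction as drawn: `COC(=O)[c:4]1[n:3][n:2][cH:9][n:7][n:5]1.c1cncc([C:11]#[CH:1])c1>>COC(=O)[C@@:4]12[N:3]=[N:2][C@@H:9]([N:7]=[N:5]1)[C:11](c1cccnc1)=[CH:1]2`. The step drawn here, read from left to right, is a Diels-Alder reaction of an azine with an alkyne.

Which bonds are made, and which are broken? Two new bonds form, C4-C1 and C9-C11. No bond is drawn as breaking outright; the other changes in the drawing are changes of bond order.

What are the two molecules? The azine `COC(=O)[c:4]1[n:3][n:2][cH:9][n:7][n:5]1` is a tetrazine, a six-membered ring of four nitrogen atoms and two carbon atoms, running C4, N3, N2, C9, N7, N5 and back to C4. The alkyne `C#Cc1cccnc1` is a pyridine ring with an ethynyl group at the position meta to the ring nitrogen.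

What sits at the reacting atoms? C4 carries the methyl ester group and C9 carries a hydrogen. C11 is the alkyne carbon attached to the pyridine ring, and C1 is the terminal alkyne carbon, with its hydrogen. The ester-bearing carbon is joined to the hydrogen-bearing end of the alkyne, and the hydrogen-bearing carbon of the azine to the pyridine-bearing end.

What becomes of the bonds of the azine and the alkyne? C4-N3, C4-N5, N2-C9 and N7-C9 each drop to a single bond. N3-N2 and N5-N7 each rise to a double bond. C1-C11, a triple bond in the alkyne, is a double bond in the product.

What is the product? In `COC(=O)[C@:4]12[CH:1]=[C:11](c3cccnc3)[C@H:9]([N:7]=[N:5]1)[N:2]=[N:3]2`, C4 and C9 are bridgeheads, joined by N3-N2, by N5-N7 and by C1-C11.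

Every barrier here is an electronic energy at B3LYP-D3(BJ)/def2-SVP; barriers are heights above the separated molecules; nothing was optimised in a solvent model: the gas-phase geometries are kept, and the energy in such a model is computed on them as they are.

From a conductor-like polarizable continuum model of acetonitrile to the SMD (solvation model based on density) continuum model of acetonitrile this step's barrier goes from 14.6 kcal/mol to 16.6 kcal/mol, a shift of +2.0 kcal/mol with the change of model.

In the class as counted, 182 steps, the shifts centre on a median of +1.8 kcal/mol, with eight of ten inside +1.3 kcal/mol to +2.3 kcal/mol; this step, itself counted, lies within that span.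

When a further step of the class is taken up, add 1.8 kcal/mol to its barrier in the conductor-like model of acetonitrile to estimate the one in the SMD model of acetonitrile, plus or minus 0.5 kcal/mol (so far does the span reach from its median); such a margin leaves each model's own error aside.

With this step's own numbers the rule reads 14.6 kcal/mol plus 1.8 kcal/mol, or 16.4 kcal/mol; the calculation in the SMD model of acetonitrile gives 16.6 kcal/mol, so that 0.2 kcal/mol lies between the two, inside the margin; with nothing added the gap would be 2.0 kcal/mol.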